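`CC/[N:4]=[C:2](\C)[CH-:3][N+:6]#[C:1]c1cccc(F)c1`

On this open chain an ethyl group sits on N4, a methyl group on C2, a single hydrogen on C3 and a meta-fluorophenyl ring on C1: `CC/[N:4]=[C:2](\C)[CH-:3][N+:6]#[C:1]c1cccc(F)c1>>CC[n:4]1[c:2](C)[cH:3][n:6][c:1]1-c1cccc(F)c1`. As drawn, from left to right, this step is a ring closure of a C-imidoyl nitrile ylide to an imidazole.

The reactant is a neutral molecule that carries two formal charges, plus on N6 and minus on C3. Its backbone is a chain of five atoms in the order C1, N6, C3, C2, N4, with the aryl-bearing carbon C1 at one end and the ethyl-bearing nitrogen N4 at the other. C1 and N6 are joined by a triple bond, C2 and N4 by a double bond, and single bonds link N6 to C3 and C3 to C2. C1 and N4 stand at the chain ends, and C1-N4 forms. This new bond closes the imidazole, a five-membered ring. With the ring written in alternating bonds, C1-N6 drops to a double bond, C2-N4 drops to a single bond, and C3-C2 rises to a double bond. The product carries no formal charges. In its ring, C1 now bears the aryl group and two nitrogens, N4 bears the ethyl group and two ring carbons, and N6 bears no substituent.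

The two barriers are taken from the reactant at its lowest located minimum; one level serves throughout, B3LYP-D3(BJ)/def2-SVP, for geometries and harmonic frequencies too; free energies are for an ideal gas at 1 atm, 298.15 K; in this class one molecule passes through the saddle point. The Gibbs free energy of activation is the electronic barrier plus the changes in zero-point energy and thermal enthalpy, plus the entropy term, which is minus the temperature times the change in entropy. This step shows 1.1 kcal/mol as electronic barrier and 1.5 kcal/mol in free energy, hence a correction of +0.4 kcal/mol. The entropy term alone comes to +1.1 kcal/mol: a single molecule keeps its translation and nearly all its rotation on the way to the saddle point. The median of the corrections over 77 counted steps of this class is +0.6 kcal/mol; between +0.1 kcal/mol and +1.2 kcal/mol lie four of five; the step told here lies inside that range. An estimate for a further step of the class: its electronic barrier and 0.6 kcal/mol on top, give or take 0.6 kcal/mol; at least four counted steps in five bear that out. Here: 1.1 kcal/mol plus 0.6 kcal/mol makes 1.7 kcal/mol, against 1.5 kcal/mol computed: 0.2 kcal/mol apart, inside the margin.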